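The bonds to be made and broken are read from the labelled reaction `CC(=O)OC[C:5](=[C:6]=[O:7])[C:9](C)=[O:4].C[C:10]#[CH:2]>>CC(=O)OC[c:5]1[c:6](=[O:7])[c:10](C)[cH:2][o:4][c:9]1C`. The step drawn here, read from left to right, is a [4+2] cycloaddition of an alpha-oxoketene with an alkyne to a 4H-pyran-4-one. Two bonds form and none breaks: O4-C2 joins the acetyl oxygen of the ketene to the terminal carbon of propyne, and C6-C10 joins the central ketene carbon to the alkyne carbon that bears the methyl group. In the ketene, C5 carries an acetoxymethyl group besides the acetyl group, whose carbonyl carbon C9 bears a methyl group. The terminal alkyne carbon C2 bears a hydrogen. O4-C9 drops to a single bond, C9-C5 rises to a double bond, C5-C6 drops to a single bond, and the triple bond C2-C10 becomes a double bond. The product is a six-membered ring of O4, C2, C10, C6, C5 and C9, with O7 on C6 as the ketone oxygen. The barriers told here are electronic energies, all at B3LYP-D3(BJ)/def2-SVP; the geometries are those optimised in the gas phase, and a solvent model enters by single-point energies on them; each barrier stands above the separated molecules. The barrier of this step is 21.6 kcal/mol in the gas phase, 24.3 kcal/mol in a conductor-like polarizable continuum model of acetonitrile, and the shift is +2.7 kcal/mol. In the class as counted, 277 steps, the barrier shifts by a median of +2.6 kcal/mol, in eight of ten steps by +1.4 kcal/mol to +3.3 kcal/mol; this step belongs to those counted and lies within that span. With a further step of the class in view, the barrier in the conductor-like model of acetonitrile is estimated as the one in the gas phase plus 2.6 kcal/mol, plus or minus 1.2 kcal/mol, the farthest that the span runs from its median; the margin is on the shift alone, not on how true the continuum model is. For the step at hand, 21.6 kcal/mol plus 2.6 kcal/mol gives 24.2 kcal/mol; in the conductor-like model of acetonitrile the calculation finds 24.3 kcal/mol, a distance of 0.1 kcal/mol, inside the margin; with nothing added the gap would be 2.7 kcal/mol. B3LYP-D3(BJ)/def2-SVP puts this step's gas-phase barrier too low: on the same geometries ωB97M-V/def2-TZVP gives 29.0 kcal/mol.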